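`[CH:5]#[N+:9][O-:7].FC(F)(F)[C:2]#[N:3]`

I start with the ring of five atoms in which the bonds change: C5, N9, O7, C2 and N3. The reaction I have to run is this: `[CH:5]#[N+:9][O-:7].FC(F)(F)[C:2]#[N:3]>>FC(F)(F)[c:2]1[o:7][n:9][cH:5][n:3]1`. As drawn, from left to right, this step is a 1,3-dipolar cycloaddition of a nitrile oxide to a nitrile.

Left side first. In `[CH:5]#[N+:9][O-:7]`, C5 carries the hydrogen and is triple-bonded to N9. N9 carries O7. N9 has the formal plus charge and O7 the formal minus charge. In `[N:3]#[C:2]C(F)(F)F`, C2 carries the trifluoromethyl group and is triple-bonded to N3.

Now the right side. `FC(F)(F)[c:2]1[n:3][cH:5][n:9][o:7]1` is a five-membered ring. Walking round it, I go from O7 to N9, to C5, to N3, to C2, and back to O7. The trifluoromethyl group stays on C2 and the hydrogen stays on C5. So the two molecules are joined at two places. C5 and O7 are the ends of the first molecule, C2 and N3 the ends of the second. C5 meets N3, and O7 meets C2. Two bonds form: C5-N3 and O7-C2. C5-N9 and N3-C2 are triple on the left and ring bonds on the right. N9-O7 is drawn single on both sides. I commit to that list and move on.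

Now I fix my terms before any number. Unless something else is named, an energy here is an electronic energy at B3LYP-D3(BJ)/def2-SVP in the gas phase, and a barrier is counted from the complex of the two partners. Bond orders are Wiberg bond orders in the IAO basis and charges are IAO charges.

Where does the transition state lie? The transition state comes at 32% of the stretch of the path in which the bonds change. How far have the bond changes come there? Judged by how far the bond changes have come at the transition state, 23% on average (under 40% early, over 60% late), the transition state is early; the per cent of the stretch says where it lies on the way, which is another measure. How high is it? The climb comes out as a 15.9 kcal/mol barrier in electronic energy above the complex of the two partners at B3LYP-D3(BJ)/def2-SVP in the gas phase. Beside it stands a 17.4 kcal/mol barrier in electronic energy above the complex of the two partners at ωB97M-V/def2-TZVP//B3LYP-D3(BJ)/def2-SVP in the gas phase.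

I follow the path on and watch C5-N3 and O7-C2. In the calculation, at 51% of the stretch of the path in which the bonds change the electronic energy at B3LYP-D3(BJ)/def2-SVP in the gas phase is 9.7 kcal/mol above the complex of the two partners, with C5-N3 at 1.84 Å (bond order 0.61), O7-C2 at 1.99 Å (0.44). Then I go to the same atoms, C5, N3, O7 and C2, once more. Next, at 96% of that stretch the energy is -41.5 kcal/mol, with C5-N3 at 1.40 Å (bond order 1.18), O7-C2 at 1.48 Å (1.03). At 96% of that stretch the path is not yet at its end: the energy there lies 11.6 kcal/mol above the minimum at the product end of the path. The calculation gives a reaction energy in electronic energy between the minima at the two ends of the path at B3LYP-D3(BJ)/def2-SVP in the gas phase that comes to -53.1 kcal/mol.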